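Look at the reaction on the board, `O=[N+]([O-])c1ccc(-c2ccc(-[c:1]3[o:5][c:3](=O)[s:6][n:4]3)cc2)cc1>>O=[C:3]=[O:5].O=[N+]([O-])c1ccc(-c2ccc([C:1]#[N+:4][S-:6])cc2)cc1`, and start with the groups at the reacting atoms. C1 carries a benzene ring, which is linked at its para position to a second benzene ring, and that second ring bears a nitro group para to the link. C3 carries an exocyclic oxygen, drawn with a double bond.

The step drawn here, read from left to right, is a loss of carbon dioxide from a 1,3,4-oxathiazol-2-one to a nitrile sulfide.

What does the left side hold? It holds one molecule, and its heterocycle has five members: C1 is bonded to O5, O5 to C3, C3 to S6, S6 to N4, and N4 back to C1. Which bonds are gone on the right? Two break, C1-O5 and S6-C3, and the ring falls into two pieces of unequal size.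

What stands on the right, then? You find two molecules. One is carbon dioxide: C3 with O5 and the exocyclic oxygen, each joined to it by a double bond. The other is a chain of C1, N4 and S6 at the end of the biaryl unit, with a formal plus charge on N4 and a formal minus charge on S6.

Which bonds are new? No pair of atoms is bonded on the right that was apart on the left. What you get are new bond orders: C3-O5 rises to a double bond, and C1-N4, a double bond in the ring as drawn, stands as a triple bond in the product.

The geometries come from B3LYP-D3(BJ)/def2-SVP and stay the same at both levels; reaction energies are differences between the separate, relaxed molecules of the two sides; the comparison is of electronic energies in the gas phase. The reaction energy of this step is 17.6 kcal/mol at M06-2X/def2-TZVP, 22.4 kcal/mol at ωB97M-V/def2-TZVP: a shift of +4.8 kcal/mol. Among the 261 steps counted for this class, the median shift is +4.7 kcal/mol and eight of ten fall between +4.4 kcal/mol and +5.0 kcal/mol; among those counted, this step lies inside that span. On a further step of the class, its reaction energy at M06-2X/def2-TZVP plus 4.7 kcal/mol stands for the one at ωB97M-V/def2-TZVP, allowing 0.3 kcal/mol, as far as that span reaches from the median; the margin tells how well the one level can stand in for the other in this class, not how accurate either is. This step by the rule: 17.6 kcal/mol plus 4.7 kcal/mol comes to 22.3 kcal/mol, where ωB97M-V/def2-TZVP gives 22.4 kcal/mol, 0.1 kcal/mol away, inside the margin.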